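`[H]/N=[CH:9]/[N:4]([O-:6])[C:2]#[NH+]`

What has to happen to the skeleton? Two things can be read from the drawn structures: C2-C9 forms and C9-N4 breaks. In the reactant `[H]/N=[CH:9]/[N:4]([O-:6])[C:2]#[NH+]` the carbon C9 is attached to N4, and N4 also carries O6 and C2. In the product `[H]/N=[C:2](\[CH:9]=N\[H])[N:4]=[O:6]` the same C9 is attached to C2, while N4 keeps C2 and O6 as its only neighbours. So the imine-bearing carbon moves from nitrogen to the adjacent carbon. The formal charges drawn on O6 and on the terminal nitrogen of the reactant are absent in the product, the triple bond between C2 and that nitrogen drops to a double bond, and N4-O6 rises to a double bond. At the saddle point the reacting atoms C2, N4 and C9 form a ring of three atoms.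

How high is the saddle point, and what does that height refer to? A convention is needed before any energy is named: barriers are counted from the minimum at the reactant end of the path; unless something else is named they are given in electronic energy, in the gas phase, at B3LYP-D3(BJ)/def2-SVP. The geometries of the saddle point and of the minima on both sides were optimised there, and every other level is a single point on those geometries. For the migration the calculation gives a barrier of 33.7 kcal/mol in electronic energy above the minimum at the reactant end of the path at B3LYP-D3(BJ)/def2-SVP in the gas phase. Where does the path end? The calculation gives a reaction energy of -16.1 kcal/mol in electronic energy between the minima at the two ends of the path at B3LYP-D3(BJ)/def2-SVP in the gas phase.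

How much of this barrier belongs to the dispersion term? With the term left out, the calculation gives a barrier of 33.9 kcal/mol in electronic energy above the minimum at the reactant end of the path at B3LYP/def2-SVP//B3LYP-D3(BJ)/def2-SVP in the gas phase. The calculation finds that at B3LYP-D3(BJ)/def2-SVP, in electronic energy, the D3(BJ) dispersion term moves the barrier, counted from the minimum at the reactant end of the path, by 0.1 kcal/mol, which counts as about the same.

What does a change of functional and basis set do to the number? The next level in line yields a barrier of 36.2 kcal/mol in electronic energy above the minimum at the reactant end of the path at M06-2X/def2-TZVP//B3LYP-D3(BJ)/def2-SVP in the gas phase. Against the geometry's own level, going from B3LYP-D3(BJ)/def2-SVP to M06-2X/def2-TZVP//B3LYP-D3(BJ)/def2-SVP, in electronic energy in the gas phase, raises the barrier, counted from the minimum at the reactant end of the path, by 2.5 kcal/mol. For the end of the path the same level gives a reaction energy of -16.6 kcal/mol in electronic energy between the minima at the two ends of the path at M06-2X/def2-TZVP//B3LYP-D3(BJ)/def2-SVP in the gas phase.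

And the remaining functional? Here the calculation gives a barrier of 35.8 kcal/mol in electronic energy above the minimum at the reactant end of the path at ωB97M-V/def2-TZVP//B3LYP-D3(BJ)/def2-SVP in the gas phase, along with a reaction energy of -19.4 kcal/mol in electronic energy between the minima at the two ends of the path at ωB97M-V/def2-TZVP//B3LYP-D3(BJ)/def2-SVP in the gas phase. As for the shift, going from B3LYP-D3(BJ)/def2-SVP to ωB97M-V/def2-TZVP//B3LYP-D3(BJ)/def2-SVP, in electronic energy in the gas phase, raises the barrier, counted from the minimum at the reactant end of the path, by 2.1 kcal/mol.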